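`Cc1cn([CH3:3])[n:8][cH:6]1`

As drawn, the reacting methyl group, C3, sits on a ring nitrogen directly bonded to N8 in `Cc1cn([CH3:3])[n:8][cH:6]1>>Cc1c[n+]([CH2-:3])[nH:8][cH:6]1`. The bonds that change in this step: a hydrogen-nitrogen bond forms and a carbon-hydrogen bond breaks; the members of its class, steps that start from one molecule, drawn from two public data sets and recomputed here, share this pattern. The sorting looks at the changing bonds and at which of them share an atom, at nothing beyond in the molecule; the members hold up to 9 non-hydrogen atoms. The reactant is a dimethylpyrazole, a five-membered ring of three carbons and two adjacent nitrogens, and it carries formal charges on none of its atoms. C3 bears three hydrogens, H3 among them, and stands on the unlabelled ring nitrogen. N8, the neighbouring ring nitrogen, bears neither a hydrogen nor a substituent; its two ring bonds run to that unlabelled nitrogen and to C6. C6 is a ring carbon with one hydrogen, and its other ring neighbour carries the second methyl group. C3 and N8 are not bonded to each other: the nitrogen that holds C3 is their common neighbour, and H3 travels between them across that atom. In the step, C3-H3 breaks. What is new in the product is the N8-H3 bond, which gives N8 a hydrogen, while C3 is a methylene end with two hydrogens and a formal negative charge, bonded to a ring nitrogen with a formal positive charge. On geometries from B3LYP-D3(BJ)/def2-SVP throughout: electronic energies in the gas phase, with barriers from the minimum at the reactant end of the path. 71.3 kcal/mol at M06-2X/def2-TZVP, 70.1 kcal/mol at ωB97M-V/def2-TZVP: this step's barrier moves by -1.2 kcal/mol between the two. The 223 steps of its class computed alike show -1.2 kcal/mol in the median for that change, eight of ten between -2.5 kcal/mol and 0.0 kcal/mol: this step lies inside that span. A median move of -1.2 kcal/mol is less than the scatter around it: the allowance counts for more than the median; for a next step computed alike expect the barrier at ωB97M-V/def2-TZVP within 1.3 kcal/mol of its barrier at M06-2X/def2-TZVP plus the class's median: in the class itself that held for eight of ten or more of the steps. With nothing added this step's barriers at M06-2X/def2-TZVP and at ωB97M-V/def2-TZVP lie 1.2 kcal/mol apart; adding the median gives 70.1 kcal/mol and leaves 0.0 kcal/mol: within the allowance. This step is one of the 223 steps counted.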